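Look with me at what the forecaster saw on the page, because its first thought came straight from these structures: `C1CCN(C1)CC[N:5](CC(Nc1cc2oc(=O)cc(c2cc1)C)=O)CCC[CH2:7][Br:6]>>N1(CC[N+:5]2(CC(=O)Nc3cc4oc(=O)cc(c4cc3)C)[CH2:7]CCC2)CCCC1.[Br-:6]`. The drawing shows a displacement of bromide by an amine of the same chain, which closes a ring. The forecaster reasoned that charge would separate in this step, from a neutral molecule to an ion pair. It expected a late transition state because nothing in the gas phase would stabilise that separation. What should that mean for the two bonds? The forecaster expected C7-Br6 to be well stretched at the transition state. It expected N5-C7 to be fairly short there, only moderately longer than its final length.

Now, what should make this closure cheap? The forecaster reasoned that the tether would let the lone pair of N5 reach C7 nearly from behind. It also thought that the ring closure itself would be favourable. A primary carbon at C7 and a good leaving group should lower the cost further. And what pulls the other way? The forecaster judged that the carbonyl-bearing methylene next to N5 would slightly reduce its nucleophilicity. You might then ask about help from elsewhere in the molecule. The forecaster pictured a folded chain in which the amide hydrogen could stabilise the departing bromide. It thought that the coumarin system and the pendant pyrrolidine could help with the growing charge too. The forecaster concluded that charge separation in the gas phase would remain costly all the same. It guessed a barrier and two lengths at the saddle point.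

Turn now to the calculation. The neural network potential OrbMol v2 supplied both geometries and energies. Keep in mind that gas-phase electronic energy is meant, counted from the minimum on the reactant side.

How large is the barrier, then? This step has a barrier of 26.2 kcal/mol. The blind guess of 23.0 kcal/mol for the barrier was 3.2 kcal/mol too low. For the step as a whole, you have a 1.9 kcal/mol reaction energy, from one end of the path to the other, the products lying together as an ion pair. The barrier is that of one initial conformer.

How far have the bonds changed? Wiberg bond orders were taken from GFN2-xTB. The saddle point shows a bond order of 0.51 for C7-Br6 at the saddle point and a bond order of 0.37 for N5-C7.

What about the lengths? Take the bond to the leaving bromide, where the computation returns C7-Br6 at 1.95 Å at the path's reactant end. Next comes C7-Br6 at 2.55 Å at the transition state. The guess of 2.60 Å for C7-Br6 was 0.05 Å too long.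

And the new bond? You can set N5-C7 at 1.54 Å at the product end beside an N5-C7 length of 1.98 Å at the saddle point. The guess of 2.05 Å for N5-C7 was 0.07 Å too long. The potential was built to copy ωB97M-V with def2-TZVPD. The reaction energy is uphill only because nothing solvates the ions in the gas phase: in a polar solvent such a ring closure runs downhill, to the ammonium salt.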